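On seeing the structures, the forecaster pictured a carbon group shifting within one molecule. The forecaster thought that the migrating carbon could not keep good overlap with both of its partners at once. It reasoned that the group would therefore be bound only weakly at either side of a four-atom ring.

What do the drawn structures themselves say? The reactant is `C[C:9](C)=[C:2](N)[C:1](=O)[CH2:4]N` and the product is `C[C:9](C)([C:2](N)=[C:1]=O)[CH2:4]N`. C4 is the methylene carbon that bears an amino group. In the reactant it is bonded to the carbonyl carbon C1. In the product it is bonded to C9, the carbon with the two methyl groups. Between the two pictures C4-C9 forms and C4-C1 breaks. The reacting atoms C4, C1, C2 and C9 make up a ring of four atoms at the transition state.

How high did the forecaster place the barrier? The forecaster argued that a shift of this kind should be costly for want of overlap. It thought that the amino group on C2 might ease the loosening of C4 from C1, and that the amino group on C4 might steady the migrating carbon. The forecaster concluded that these helps would leave the barrier high all the same.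

Where did it place the saddle point? The forecaster judged that the product would lie well above the reactant, and it inferred that the transition state should look like the product. The breaking bond was expected to be stretched a long way, and the forming bond was expected to be the shorter of the two.

What does the geometry of the saddle point look like? The calculation gives 2.41 Å for C4-C9 and 2.22 Å for C4-C1 at the transition state.

How strong are the two contacts of C4 there? A word on terms: by bond order is meant the Wiberg bond order in the IAO basis, by charge the IAO charge, at B3LYP-D3(BJ)/def2-SVP on the data set's geometries. The calculation gives a C4-C9 bond order of 0.31 at the transition state and a C4-C1 bond order of 0.36. On the share of change of each: C4-C9 has made 32% of its change in bond order, and C4-C1 has made 63% of its change in bond order. For the pair, on average the two forming and breaking bonds stand at 48% of their change in bond order.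

What of the two bonds that stay in the ring? The calculation gives a C1-C2 bond order of 1.42 and a C2-C9 bond order of 1.19.

How high is the climb? A convention comes in at this point: energies are given in electronic energy at B3LYP-D3/TZVP in the gas phase, unless something else is named, and a barrier is counted from the reactant as the data set optimised it on its own. The RGD1 data set reports no path followed from this saddle point at a DFT level; it assigned the saddle point to this reaction with a trained classifier; the energies, at B3LYP-D3/TZVP, are the set's own, and the bond orders and charges are ours, at B3LYP-D3(BJ)/def2-SVP on the set's geometries. The calculation gives a 75.0 kcal/mol barrier in electronic energy at B3LYP-D3/TZVP in the gas phase (above the reactant as the data set optimised it on its own).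

How do the two sides compare? The calculation gives a reaction energy of 14.7 kcal/mol in electronic energy at B3LYP-D3/TZVP in the gas phase (between the molecules of the two sides, each as the data set optimised it on its own). For the back reaction it gives a reverse barrier in electronic energy at B3LYP-D3/TZVP in the gas phase (above the product as the data set optimised it on its own) that comes to 60.3 kcal/mol.

Now the verdicts, item by item. On the barrier: the blind forecast of 50.0 kcal/mol for the barrier in electronic energy at B3LYP-D3/TZVP in the gas phase (above the reactant as the data set optimised it on its own) lies 25.0 kcal/mol under the calculated value.

On the forming bond: the blind forecast of 2.10 Å for C4-C9 at the transition state is 0.31 Å shorter than the calculated value.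

On the breaking bond: the forecast of 2.30 Å for C4-C1 is 0.08 Å longer than the calculated value and counts as a hit.

On the look of the transition state: the blind forecast that the transition state would be late does not hold: the saddle point is central.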